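`C[Si](C)(C)[N:3]=[N+:2]=[N-:9].CCOC[C:1]#[CH:4]`

Two bonds have to be made in this step, N3-C1 and N9-C4, and the reaction as drawn holds both: `C[Si](C)(C)[N:3]=[N+:2]=[N-:9].CCOC[C:1]#[CH:4]>>CCOC[c:1]1[n:3]([Si](C)(C)C)[n:2][n:9][cH:4]1`. As drawn, from left to right, this step is a 1,3-dipolar cycloaddition of an azide to an alkyne.

In the azide `C[Si](C)(C)[N:3]=[N+:2]=[N-:9]` the chain runs from N3, which carries the trimethylsilyl group, through the central N2 to the terminal N9. N3 is drawn with a double bond to N2, and N2 with a double bond to N9; N2 bears the positive formal charge and N9 the negative one. In the alkyne `[CH:4]#[C:1]COCC`, C1 carries the ethoxymethyl group, C4 carries the hydrogen, and a triple bond joins the two. Each end of the azide chain has to meet one alkyne carbon: N3 bonds to C1, and N9 bonds to C4. N2 stays bonded to N3 and N9, and C1 stays bonded to C4, so no connection between atoms has to be broken. The drawing of the product `CCOC[c:1]1[cH:4][n:9][n:2][n:3]1[Si](C)(C)C` shows a five-membered ring of three nitrogen atoms and two carbon atoms, with no formal charges. The trimethylsilyl group on N3 and the ethoxymethyl group on C1 stand on neighbouring ring atoms.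

For the numbers that now enter, the level is B3LYP-D3(BJ)/def2-SVP in the gas phase, the energies are given in electronic energy and a barrier is counted from the complex of the two partners, unless something else is named. Throughout, bond orders are Wiberg bond orders in the IAO basis.

Where on the path does the transition state lie? The transition state lies at 33% of the stretch of the path in which the bonds change. The atoms to look at there are N3 and C1 on one side of the ring, N9 and C4 on the other. Once 33% of the stretch of the path in which the bonds change lies behind, the electronic energy at B3LYP-D3(BJ)/def2-SVP in the gas phase has come to 20.9 kcal/mol above the complex of the two partners; N3-C1 measures 2.17 Å (bond order 0.29), N9-C4 measures 2.13 Å (0.33). How much of the change in bond order do the two forming bonds show at this saddle point? At the transition state the two forming bonds stand, on average, at 24% of their change in bond order; under 40% counts as early and over 60% as late, so it is early; the per cent of the stretch measures something else, the place on the way. How high is the barrier? The climb comes out as a 20.9 kcal/mol barrier in electronic energy above the complex of the two partners at B3LYP-D3(BJ)/def2-SVP in the gas phase. Beside it stands a 24.5 kcal/mol barrier in electronic energy above the complex of the two partners at ωB97M-V/def2-TZVP//B3LYP-D3(BJ)/def2-SVP in the gas phase.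

The path has a single stage. Beyond the transition state, the bonds to look at remain N3-C1 and N9-C4. Once 99% of the stretch of the path in which the bonds change lies behind, the electronic energy at B3LYP-D3(BJ)/def2-SVP in the gas phase has come to 50.8 kcal/mol below the complex of the two partners; N3-C1 measures 1.46 Å (bond order 1.18), N9-C4 measures 1.41 Å (1.28).

The path goes on beyond the point at 99% of that stretch: the energy there is still 11.4 kcal/mol above the minimum at the product end of the path. The calculation gives a -62.2 kcal/mol reaction energy in electronic energy between the minima at the two ends of the path at B3LYP-D3(BJ)/def2-SVP in the gas phase.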